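Look at the groups on the reacting atoms in `C[C@@:9]1(c2ccncc2)[CH2:2][C:5](=O)[O:3]1>>C[C:9](c1ccncc1)=[O:3].O=[C:5]=[CH2:2]`: C9 carries a methyl group and a pyridine ring, C2 carries two hydrogens, and C5 carries a carbonyl oxygen. The step drawn here, read from left to right, is a [2+2] cycloreversion of a beta-lactone to a ketene and a carbonyl compound.

What is the reactant, then? It is a four-membered lactone, and its ring runs from C9 to C2, on to C5, on to O3 and back to C9. C9 is a quaternary stereocentre. Its four neighbours are the methyl group, the pyridine ring, the ring methylene C2 and the ring oxygen O3. The pyridine ring is joined to C9 through the ring carbon opposite its nitrogen, and that nitrogen is bonded to no reacting atom. C5 is the ester carbon: it bears the carbonyl oxygen and is bonded to C2 and to O3. O3 links C5 to C9.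

Which bonds change? Walk round the ring and you meet four bonds. Two of them, on opposite edges of the ring, break: C2-C9 breaks and O3-C5 breaks. The other two remain and change their order: C2-C5 rises to a double bond, and C9-O3 rises to a double bond.

What comes out? Two molecules do. One is the methyl ketone `C[C:9](=[O:3])c1ccncc1`, where C9 now bears a double bond to O3 and is a stereocentre no longer. The other is ketene, `[CH2:2]=[C:5]=O`, where C5 now bears double bonds to C2 and to its oxygen.

The geometries come from B3LYP-D3(BJ)/def2-SVP; the barriers, electronic energies in the gas phase, count from the reactant at its lowest located minimum. This step's barrier reads 48.6 kcal/mol at B3LYP-D3(BJ)/def2-SVP and 55.3 kcal/mol at ωB97M-V/def2-TZVP, a move by +6.7 kcal/mol. That move has a median of +5.4 kcal/mol in its class (161 steps computed alike) and runs from +3.5 kcal/mol to +7.9 kcal/mol in eight of ten: this step lies inside that span. What to allow for on a next step of this class computed alike: 2.5 kcal/mol around the barrier at B3LYP-D3(BJ)/def2-SVP with the class's median added, as in eight of ten or more of these steps. This step's own sum, 54.0 kcal/mol, misses its barrier at ωB97M-V/def2-TZVP by 1.3 kcal/mol: within the allowance.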